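Let us read the drawing before anything else. The oxime `[CH2:5]=[N:9]O` has a hydroxyl group on N9 and nothing but hydrogens on C5. The alkene `C/[CH:4]=[CH:2]\C` carries one methyl group on C2 and one on C4, both on the same side of the double bond. The product `C[C@@H:4]1[CH2:5][N:9](O)[C@@H:2]1C` is a four-membered ring. C4-C5 forms and C2-N9 forms. C2-C4 drops to a single bond, and C5-N9 drops to a single bond as well. The four reacting atoms make up the whole ring at the saddle point.

What would one say with the structures alone? The forecaster reasoned that a face-to-face closure of two double bonds has no good orbital match, so the barrier should be high. The forecaster argued that the symmetric arrangement is disfavoured, so one new bond should be much further developed than the other. It reasoned that the carbon-nitrogen double bond is polarised toward nitrogen, so C5 should be the electrophilic end. The forecaster pictured the alkene, fed by its two methyl groups, as a mild nucleophile. The forecaster concluded that C4-C5 would be the further developed bond, and that nitrogen would close onto C2 afterwards.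

The RGD1 data set reports no path followed from this saddle point at a DFT level; it assigned the saddle point to this reaction with a trained classifier. The saddle point and the energies are the set's: electronic energies at B3LYP-D3/TZVP in the gas phase, each side as the set optimised it, each molecule on its own. Ours, at B3LYP-D3(BJ)/def2-SVP on the set's geometries, are the bond orders (Wiberg, IAO basis) and the IAO charges.

Now we ask how close the partners stand. The calculation gives lengths of 1.94 Å for C4-C5 and 2.13 Å for C2-N9 at the transition state. On the carbon-carbon contact: the forecast of 2.05 Å for C4-C5 is 0.11 Å longer than the calculated value and counts as a hit. On the carbon-nitrogen contact: the forecast of 2.30 Å for C2-N9 is 0.17 Å longer than the calculated value.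

How much bonding goes with these distances? In bond order, the bond order of C2-N9 at the transition state, 0.25, is smaller than that of C4-C5, 0.45. On how far each has come: C4-C5 has made 45% of its change in bond order at the transition state, and C2-N9 has made 26% of its change in bond order. On the comparison of the two: the blind forecast that C4-C5 would be further along than C2-N9 at the transition state has the numbers leaning in its favour: they put C4-C5 ahead, though not by enough on every measure for a firm call. For the two old double bonds the calculation gives a C2-C4 bond order of 1.16 at the transition state and a C5-N9 bond order of 1.16.

Which side does the saddle point look like? Here on average the two forming bonds stand at 35% of their change in bond order, and this is an early transition state.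

Where does the charge sit on the four atoms? The calculation gives a charge of -0.25 e on C4 at the transition state and a charge of 0.12 e on C2 on the alkene carbons. On the oxime atoms it gives a charge of -0.36 e on N9 and a charge of -0.01 e on C5.

Only now the height. The calculation gives a barrier of 69.7 kcal/mol above the separate reactants. On this number: the blind forecast of 44.0 kcal/mol for the barrier lies 25.7 kcal/mol under the calculated value. Next the calculation gives a reaction energy that comes to -6.8 kcal/mol. For the way back, the calculation gives a reverse barrier of 76.4 kcal/mol above the product.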